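On the left of `CC(C)/[CH:7]=[S+:2]/[O-:1].C[C:9]#[C:8]Br>>CC(C)[C@@H:7]1[S:2][O:1][C:9](C)=[C:8]1Br`, C7 carries an isopropyl group and one hydrogen, and it is double-bonded to S2. S2 bears the formal plus charge and is singly bonded to O1, which bears the formal minus charge. That gives a three-atom chain, C7, S2, O1, with the isopropyl group at one end and a bare oxygen at the other. The partner `C[C:9]#[C:8]Br` is an alkyne with a triple bond between C8 and C9: C8 carries a bromine atom and C9 carries a methyl group. Each alkyne carbon has one group, so the two ends are easy to tell apart.

Now the product, `C[C:9]1=[C:8](Br)[C@H:7](C(C)C)[S:2][O:1]1`. Its ring has five atoms: C7, S2, O1, C9 and C8, in that order around the ring. C7 is joined to C8, so the carbon with the isopropyl group ends up next to the carbon with the bromine atom. O1 is joined to C9, so the oxygen ends up on the carbon with the methyl group. Two new bonds form, C7-C8 and O1-C9, each between an end of the chain and an end of the alkyne. C7-S2 drops to a single bond and C8-C9 drops to a double bond, which leaves the bromine atom and the methyl group on the two ends of a ring double bond. S2 and O1 carry no formal charge in the product, and S2 stands in the ring between C7 and O1. C7 is now a stereocentre with four different groups on it: hydrogen, isopropyl, S2 and C8.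

No structure was relaxed in a solvent: each number there rests on single points at the gas-phase geometries and is set against the gas phase; energies are electronic, at B3LYP-D3(BJ)/def2-SVP, the barrier counted from the complex of the two partners; 0.5 kcal/mol or less counts as about the same. The saddle point of this step is where the reacting atoms, C7, S2, O1, C9 and C8, form a ring of five atoms. The calculation gives this step a barrier of 17.5 kcal/mol in the gas phase. In acetonitrile the conductor-like model raises the barrier by 1.4 kcal/mol and SMD raises it by 0.6 kcal/mol. In toluene the conductor-like model raises the barrier by 0.7 kcal/mol and SMD raises it by 0.1 kcal/mol: the second counts as about the same as in the gas phase. Of the two solvents in the conductor-like model, acetonitrile gives the higher barrier, by 0.7 kcal/mol. The charges are IAO charges. The labelled atoms are C7, S2 and O1 of the one partner and C8 and C9 of the other, and the bonds that change at them are C7-C8, O1-C9, C7-S2, C8-C9 and S2-O1. At the transition state the labelled atoms bear 0.30 e less charge, signs aside, than at the reactant end of the path. Take 100 steps computed alike whose labelled atoms bear over 0.10 e less charge, signs aside, at the transition state: acetonitrile in the conductor-like model lowers the barrier in 30 of them, leaves it about the same in 35 and raises it in 35; this step is among the 35 with the higher barrier; in SMD acetonitrile raises this step's barrier. With the geometries unchanged, a better level, ωB97M-V/def2-TZVP, gives this step a gas-phase barrier of 24.7 kcal/mol.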